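`O=[CH:5][C:7](=O)[NH:9]O`

What do the drawn structures show? In both members a hydroxamic unit hangs on a second carbonyl carbon. N9 carries H9 and a hydroxyl group and is bonded to the carbonyl carbon C7, and C7 is bonded to the carbonyl carbon C5. The hydrogen member is `O=[CH:5][C:7](=O)[NH:9]O`, the amino member `N[C:5](=O)[C:7](=O)[NH:9]O`.

Which bonds change? The step reads `O=[CH:5][C:7](=O)[NH:9]O>>O=[CH2:5].O=[C:7]=[N:9]O` for the hydrogen member. N9-H9 breaks, C7-C5 breaks, and C5-H9 forms. The reacting atoms C5, C7, N9 and H9 make a ring of four atoms at the saddle point. The products are `O=C=NO` on one side and `C=O` or `NC=O` on the other.

Where does the one change sit? The varied group stands on C5 itself, an atom that gives up one bond and receives another. In one member it is a hydrogen atom, in the other an amino group.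

What would one expect from the structures alone? The forecaster pictured H9 leaving N9 as a proton, and it reasoned that the electrons of the breaking C7-C5 bond would collect on C5. A group that pushes electron density toward C5 should make that build-up of negative charge uncomfortable. The forecaster argued that the lone pair of the amino group would do just this. It thought that the same donation would stabilise the reactant and the product alike, while the transition state should profit least. The forecaster assumed that the aldehyde carbon would accept both H9 and the electron pair more willingly.

How high are the two barriers? On the convention: unless something else is named, an energy here is an electronic energy at B3LYP-D3/TZVP in the gas phase, and a barrier is counted from the reactant as the data set optimised it on its own. The energies are the RGD1 data set's own, at B3LYP-D3/TZVP; the set assigned each saddle point to its reaction with a trained classifier and reports no path followed from any of them at a DFT level; bond orders and charges are ours, at B3LYP-D3(BJ)/def2-SVP on the data set's geometries. The calculation gives the difference directly: the barrier in electronic energy at B3LYP-D3/TZVP in the gas phase (above the reactant as the data set optimised it on its own) of the amino member lies 3.6 kcal/mol above that of the hydrogen member. On which member comes out below the other: the blind forecast that the hydrogen member would have the lower barrier holds: the barrier in electronic energy at B3LYP-D3/TZVP in the gas phase (above the reactant as the data set optimised it on its own) for the amino member, 83.2 kcal/mol, is higher than that for the hydrogen member, 79.6 kcal/mol. On the size of the gap: the blind forecast of 3.0 kcal/mol for the gap by which the hydrogen member would lie below the other, both barriers taken in electronic energy at B3LYP-D3/TZVP in the gas phase (above the reactant as the data set optimised it on its own), came out 0.6 kcal/mol too small, which counts as a hit.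

Where do the two steps come out in energy? The calculation finds that the reaction energy in electronic energy at B3LYP-D3/TZVP in the gas phase (between the molecules of the two sides, each as the data set optimised it on its own) for the hydrogen member, 28.9 kcal/mol, is lower than that for the amino member, 31.3 kcal/mol.

What does each saddle point look like? The group stands on C5. The bond to ask about next is C7-C5, and the calculation finds that C7-C5 at the transition state of the hydrogen member, 2.07 Å, is shorter than that bond at the transition state of the amino member, 2.18 Å. For the bond that H9 gives up, N9-H9 at the transition state of the hydrogen member, 1.30 Å, is longer than that bond at the transition state of the amino member, 1.26 Å.

How far has each bond changed? On the measure used: the bond orders are of Wiberg's kind, in the IAO basis, at B3LYP-D3(BJ)/def2-SVP on the data set's geometries. By that measure at the transition state of the hydrogen member, C7-C5 is further along than C5-H9, and C7-C5 is further along than C5-H9 at the transition state of the amino member. In the amino member also, C7-C5 is further along than N9-H9 at the transition state of the amino member. Set side by side, the two members are about the same in the C5-H9 distance, the share of its change in bond order that C5-H9 has made, the share of its change in bond order that N9-H9 has made and the share of its change in bond order that C7-C5 has made, all at the transition state. On the position of the saddle point, the transition state is central in both members.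

Which distance at the transition state goes along with the barrier?

In this pair the lower barrier in electronic energy at B3LYP-D3/TZVP in the gas phase goes with the shorter C7-C5 distance at the transition state.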